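The reactant is a five-membered ring with two oxygen atoms, a methylene group between them and a methyl group on a ring carbon; the product is an open chain with a hydroxyl group and a formally charged oxygen-carbon end.

`C[C@H]1C[O:3][CH2:4][O:9]1>>C[C@@H](C[O+:3]=[CH-:4])[OH:9]`

As drawn, O9-H4 forms, while C4-H4 breaks and C4-O9 breaks.

In the order reactant end of the path, transition state, product end, the bonds that change have these Wiberg orders (IAO basis, at B3LYP-D3(BJ)/def2-SVP): O9-H4 0.01, 0.43, 0.86; C4-H4 0.94, 0.48, 0.01; C4-O9 0.96, 0.50, 0.02; O3-C4 0.98, 1.26, 1.54.

The synchronicity at the transition state is 1.00: it is counted only over the bonds that form or break (O9-H4, C4-H4 and C4-O9), not over those that only change their order, and 1 would mean that all of them have gone through the same share of their change in bond order.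

O9-H4 makes up 58% of the stretching of the three forming and breaking bonds in the transition state's imaginary mode (1293i cm-1): the largest share.

Atom by atom, the IAO charge, at B3LYP-D3(BJ)/def2-SVP, in e at the reactant end of the path, the transition state, the product end: O3 -0.39, -0.28, -0.20; C4 0.15, -0.08, -0.13; H4 0.14, 0.28, 0.34; O9 -0.41, -0.48, -0.53.

C4 is the methylene carbon that stands between the two ring oxygens in the reactant and carries the formal negative charge at the chain end of the product. In the calculation, on the way to the transition state C4 has become more negative by 0.23 e: the largest such shift among the named atoms.

H4 is one of the two hydrogens on that methylene carbon in the reactant, and in the product it is the hydrogen of the hydroxyl group on the carbon that bears the methyl group. For this atom, on the way to the transition state H4 has become more positive by 0.14 e: the largest such shift among the named atoms.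

The Wiberg orders of an atom's own changing bonds, summed at the reactant end of the path, then at the transition state, then at the product end: C4 (C4-H4, C4-O9 and O3-C4): 2.88, 2.24, 1.57, with a value at the transition state that is neither its lowest nor its highest by as much as 0.10; H4 (O9-H4 and C4-H4): 0.95, 0.91, 0.87, with less than 0.10 between the three.

For the opening of the ring with the passage of H4 to the hydroxyl oxygen, the calculation gives a barrier in electronic energy above the minimum at the reactant end of the path at ωB97M-V/def2-TZVP//B3LYP-D3(BJ)/def2-SVP in the gas phase that comes to 81.0 kcal/mol.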